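Question: which bonds have to be made and broken in `[CH:6]#[N+:8][CH2-:1].CC(C)C[C:9]#[CH:7]>>CC(C)C[C:9]1=[CH:7][CH2:1][N:8]=[CH:6]1`, and how high is the barrier of this step? As drawn, from left to right, this step is a 1,3-dipolar cycloaddition of a nitrile ylide to an alkyne. The bonds to be made are C6-C9 and C1-C7, and none is drawn as breaking. In the ylide `[CH:6]#[N+:8][CH2-:1]`, C6 bears one hydrogen and is triply bonded to the positively charged N8, which also carries C1, a methylene carbon with the formal negative charge. In the alkyne `[CH:7]#[C:9]CC(C)C`, C7 bears one hydrogen and C9 bears the isobutyl group. The product `CC(C)C[C:9]1=[CH:7][CH2:1][N:8]=[CH:6]1` has a new five-membered ring. In it, C9-C7 is a double bond, N8 is doubly bonded to C6, and C1 is a neutral ring methylene between N8 and C7. Counted from the separated molecules: electronic energies, gas phase, geometries from B3LYP-D3(BJ)/def2-SVP throughout. The barrier of this step: 10.3 kcal/mol at M06-2X/def2-TZVP; 9.7 kcal/mol at ωB97M-V/def2-TZVP; the move, -0.6 kcal/mol. That move has a median of -0.4 kcal/mol in its class (143 steps computed alike) and runs from -0.7 kcal/mol to 0.0 kcal/mol in eight of ten: this step lies inside that span. Between M06-2X/def2-TZVP and ωB97M-V/def2-TZVP the class's median move is small, -0.4 kcal/mol: on a next step of this class computed alike it is the allowance that counts: 0.4 kcal/mol around the barrier at M06-2X/def2-TZVP with the median added, as in eight of ten or more of these steps. Left as it stands, this step's 10.3 kcal/mol at M06-2X/def2-TZVP lies 0.6 kcal/mol from its barrier at ωB97M-V/def2-TZVP; the sum with the median, 9.9 kcal/mol, is 0.2 kcal/mol off, within the allowance. None of the 143 steps counted is this step.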